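Which bonds have to be made and broken in `CO[C@H:1]1[C:3](=O)[CH:4]=[C:7]1[N+](=O)[O-]>>CO/[CH:1]=[C:7](/[N+](=O)[O-])[CH:4]=[C:3]=O`? Read the labels with me. C3-C1 breaks, and you will find no new bond between atoms that were apart. In the same step, C3-C4 rises to a double bond, C7-C1 rises to a double bond, and C4-C7 drops to a single bond. What do you start from? As drawn, C1, C3, C4 and C7 make a ring of four carbons, with a methoxy group on C1, a nitro group on C7 and a carbonyl oxygen on C3. Once C3-C1 is lost, that ring is open, and C3 stands between C4 and its oxygen.

As drawn, from left to right, this step is an electrocyclic ring opening of a cyclobutenone to a vinylketene.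

The saddle point and the minima on both sides were optimised at B3LYP-D3(BJ)/def2-SVP, and every other level you meet today is a single point on those structures. So what is open? How high is the barrier at each level, what reaction energy does each level give, and by how much does each barrier differ from the one at the geometry's own level?

Before any number, note the convention: what follows is electronic energy at B3LYP-D3(BJ)/def2-SVP in the gas phase wherever nothing else is named, with each barrier counted from the reactant at its lowest located minimum. For the geometry's own level, the calculation gives a 26.3 kcal/mol barrier in electronic energy above the reactant at its lowest located minimum at B3LYP-D3(BJ)/def2-SVP in the gas phase. Remove the dispersion term, keep the basis set, and you find a 27.4 kcal/mol barrier in electronic energy above the reactant at its lowest located minimum at B3LYP/def2-SVP//B3LYP-D3(BJ)/def2-SVP in the gas phase. Put the dispersion term back and swap the basis set, and you have a 26.3 kcal/mol barrier in electronic energy above the reactant at its lowest located minimum at B3LYP-D3(BJ)/6-31G(d)//B3LYP-D3(BJ)/def2-SVP in the gas phase. Now change the functional on the original basis set: that level yields a 28.6 kcal/mol barrier in electronic energy above the reactant at its lowest located minimum at PBE0-D3(BJ)/def2-SVP//B3LYP-D3(BJ)/def2-SVP in the gas phase. Give that functional its second basis set and you reach a 28.0 kcal/mol barrier in electronic energy above the reactant at its lowest located minimum at PBE0-D3(BJ)/def2-TZVP//B3LYP-D3(BJ)/def2-SVP in the gas phase. The last level changes functional and basis set at once, and there you read a 31.2 kcal/mol barrier in electronic energy above the reactant at its lowest located minimum at ωB97X-D/6-311+G(d,p)//B3LYP-D3(BJ)/def2-SVP in the gas phase.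

Now the reaction energies, in the same order. You begin with a reaction energy of -20.0 kcal/mol in electronic energy between the separate, relaxed molecules of the two sides at B3LYP-D3(BJ)/def2-SVP in the gas phase. Next comes a reaction energy of -19.9 kcal/mol in electronic energy between the separate, relaxed molecules of the two sides at B3LYP/def2-SVP//B3LYP-D3(BJ)/def2-SVP in the gas phase. Then you have a reaction energy of -17.4 kcal/mol in electronic energy between the separate, relaxed molecules of the two sides at B3LYP-D3(BJ)/6-31G(d)//B3LYP-D3(BJ)/def2-SVP in the gas phase. The following two entries are a reaction energy of -16.1 kcal/mol in electronic energy between the separate, relaxed molecules of the two sides at PBE0-D3(BJ)/def2-SVP//B3LYP-D3(BJ)/def2-SVP in the gas phase and a reaction energy of -15.5 kcal/mol in electronic energy between the separate, relaxed molecules of the two sides at PBE0-D3(BJ)/def2-TZVP//B3LYP-D3(BJ)/def2-SVP in the gas phase. The final entry is a reaction energy of -14.0 kcal/mol in electronic energy between the separate, relaxed molecules of the two sides at ωB97X-D/6-311+G(d,p)//B3LYP-D3(BJ)/def2-SVP in the gas phase.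

And the shifts? Go through the barriers once more, level by level. With the dispersion term removed, in electronic energy in the gas phase, the change from B3LYP-D3(BJ)/def2-SVP to B3LYP/def2-SVP//B3LYP-D3(BJ)/def2-SVP raises the barrier, counted from the reactant at its lowest located minimum, by 1.1 kcal/mol. For the swap of basis set, in electronic energy in the gas phase, the change from B3LYP-D3(BJ)/def2-SVP to B3LYP-D3(BJ)/6-31G(d)//B3LYP-D3(BJ)/def2-SVP moves the barrier, counted from the reactant at its lowest located minimum, by 0.1 kcal/mol, which counts as about the same. On to the change of functional, where in electronic energy in the gas phase, the change from B3LYP-D3(BJ)/def2-SVP to PBE0-D3(BJ)/def2-SVP//B3LYP-D3(BJ)/def2-SVP raises the barrier, counted from the reactant at its lowest located minimum, by 2.4 kcal/mol. With its second basis set, in electronic energy in the gas phase, the change from B3LYP-D3(BJ)/def2-SVP to PBE0-D3(BJ)/def2-TZVP//B3LYP-D3(BJ)/def2-SVP raises the barrier, counted from the reactant at its lowest located minimum, by 1.7 kcal/mol. Finally, in electronic energy in the gas phase, the change from B3LYP-D3(BJ)/def2-SVP to ωB97X-D/6-311+G(d,p)//B3LYP-D3(BJ)/def2-SVP raises the barrier, counted from the reactant at its lowest located minimum, by 4.9 kcal/mol.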